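`C[C@@H:3]1[CH:8]=[C:4](OC(F)(F)F)[CH2:6][N:2]=[N:7]1>>C/[CH:3]=[CH:8]\[C:4](OC(F)(F)F)=[CH2:6].[N:2]#[N:7]`

`COC(OC)[C:4]1=[CH:8][C@@H:3](C)[N:7]=[N:2][CH2:6]1>>COC(OC)[C:4](/[CH:8]=[CH:3]\C)=[CH2:6].[N:7]#[N:2]`

Read from left to right, both reactions drawn here are of one class: each is a retro-Diels-Alder loss of dinitrogen from a 3,6-dihydropyridazine to a diene.

One change separates the two structures: the group on C4. The trifluoromethoxy member has an oxygen on that carbon, and the oxygen carries a trifluoromethyl group; the dimethoxymethyl member has a carbon there, bearing two methoxy groups and one hydrogen. Everything else in the two drawings is identical. Each molecule is a six-membered ring of four carbons and two nitrogens, running C3, C8, C4, C6, N2, N7. N2 and N7 share a double bond, and so do C8 and C4. C3 is a stereocentre with a methyl group; C6 is a methylene.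

Two bonds break, C3-N7 and C6-N2, and no bond forms. With that, N2-N7 rises to a triple bond, C8-C4 drops to a single bond, and C3-C8 and C4-C6 each rise to a double bond. The varied group sits on C4, which keeps all its neighbours: C4 is on neither breaking bond, but it is bonded directly to C6, one end of C6-N2. Through C8, the group stands two bonds off from C3. The products are dinitrogen and an open-chain diene, running C6, C4, C8, C3, with the methyl group on C3, the varied group still on C4, and the C3-C8 double bond drawn cis.

All barriers here come from one level, B3LYP-D3(BJ)/def2-SVP, in the gas phase; for either member a barrier is the height above the reactant at its lowest located minimum; no lower barrier is named where the two lie within 1.0 kcal/mol; one set of geometries, from B3LYP-D3(BJ)/def2-SVP, serves both kinds of energy, and the harmonic frequencies come from there too; 298.15 K and 1 atm, ideal gas, are the conditions of the free energies.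

For the trifluoromethoxy member the barrier in electronic energy is 12.4 kcal/mol, for the dimethoxymethyl member it is 13.7 kcal/mol; the gap is 1.3 kcal/mol, and the lower barrier is the trifluoromethoxy member's.

In free energy one finds a barrier of 10.5 kcal/mol for the trifluoromethoxy member and of 12.0 kcal/mol for the dimethoxymethyl member, a gap of 1.5 kcal/mol with the trifluoromethoxy member as the lower.

Between electronic energy and free energy the two barriers move by -1.9 kcal/mol (the trifluoromethoxy member) and -1.7 kcal/mol (the dimethoxymethyl member); the gap, the dimethoxymethyl member's barrier less the trifluoromethoxy member's, goes from +1.3 kcal/mol to +1.5 kcal/mol: a move of 0.2 kcal/mol.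

With 315 pairs of 253 reactions of this class counted, 1.8 kcal/mol is the median size of a barrier's move and 0.4 kcal/mol that of a gap's; eight of ten gaps move by 0.7 kcal/mol or less; where the gap is called in electronic energy, in 144 pairs, the order holds in free energy in 120, turns in none and is too close to call in 24; this pair is among those counted.

With a further pair of the class in view, what the gap is in electronic energy serves as the estimate in free energy, and eight of ten stay within 0.7 kcal/mol of that; a barrier by itself moves by 1.8 kcal/mol in the median, at least twice as far as a gap (0.4 kcal/mol); these numbers are on the change of the kind of energy alone, not on how true the harmonic treatment is.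

For this pair the gap's move is 0.2 kcal/mol: within the 0.7 kcal/mol that covers eight cases of ten; the trifluoromethoxy member has the lower barrier in electronic energy and in free energy alike: the order holds.

How often such an estimate holds was counted on some computed cases of the class; for further cases it may hold less often.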